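The starting molecule is an open chain of four reacting atoms: an imine nitrogen, two carbons behind it, and a terminal alkene carbon. The whole change, with labels on those atoms, is `C/[N:1]=[C:7](C)/[C:3](O)=[CH:2]\N>>C[N:1]1[C:7](C)=[C:3](O)[CH:2]1N`.

Reading from the left, N1 is the imine nitrogen and carries a methyl group. It is doubly bonded to C7, which carries a methyl group of its own. C7 is singly bonded to C3, the carbon with the hydroxyl group, and C3 is doubly bonded to C2, the end carbon that holds one hydrogen and the amino group. In the product N1 and C2 are joined, so the chain has closed to a ring of four atoms with one nitrogen in it. Four bonds are involved. C2-N1 forms. C7-N1 drops to a single bond. C3-C7 rises to a double bond. C3-C2 drops to a single bond. The methyl groups, the hydroxyl group and the amino group stay where they were. In the calculation, the reacting atoms at the transition state form a ring of four atoms, the same four that make up the product ring.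

How far has each of these four bonds come at the saddle point, seen against the two ends of the path?

The Wiberg bond orders (IAO basis, at B3LYP-D3(BJ)/def2-SVP) of the bonds that change, each at the reactant end of the path, at the transition state and at the product end: C2-N1 0.08, 0.40, 0.89; C3-C2 1.57, 1.16, 0.97; C3-C7 1.11, 1.43, 1.68; C7-N1 1.72, 1.38, 1.02.

The next question concerns the atoms themselves. Two of the four sit at the ends of the chain and become neighbours: N1, with its methyl group, and C2, with its amino group and its hydrogen. The other two, C7 and C3, lie in the middle and exchange a single bond for a double one. What charge does each of them carry along the way?

Atom by atom, the IAO charge, at B3LYP-D3(BJ)/def2-SVP, in e at the reactant end of the path, then at the transition state, then at the product end: C2 -0.05, 0.07, 0.08; C3 0.09, 0.02, 0.10; C7 0.16, 0.11, 0.05; N1 -0.33, -0.34, -0.28.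

Which of the four atoms has changed its charge by the largest amount on the climb? The computed charges say that among the labelled atoms C2 has become more positive by 0.12 e on the way to the transition state, more than any other. C2 is the carbon that starts as the alkene end next to the amino nitrogen and ends as the saturated ring carbon, bonded to two nitrogens, to C3 and to its hydrogen. As for the timing over the whole path, about half of the shift in charge on the labelled atoms is done by the transition state.

What remains is the height of the climb from the open chain to the closing ring. For this step the calculation gives a 47.9 kcal/mol barrier in electronic energy above the minimum at the reactant end of the path at ωB97M-V/def2-TZVP//B3LYP-D3(BJ)/def2-SVP in the gas phase.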